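Look at the alkyne first: `[CH:9]#[C:7]Cc1ccc([N+](=O)[O-])cc1`. Its end carbon, C9, carries one hydrogen, and its inner carbon, C7, carries a methylene group that links it to a benzene ring with a nitro group para to that link. The partner is the sulfenic acid `C[S:3][OH:1]`, where S3 bears a methyl group and O1, and O1 bears H1. With every reacting atom labelled, the whole change is `O=[N+]([O-])c1ccc(C[C:7]#[CH:9])cc1.C[S:3][OH:1]>>C[S@@:3](/[CH:9]=[CH:7]/Cc1ccc([N+](=O)[O-])cc1)=[O:1]`. Reading across the arrow, C7-H1 and C9-S3 form, and O1-H1 breaks. C7-C9 is drawn triple on the left and double on the right, and O1-S3 goes from single to double.

The step drawn here, read from left to right, is a syn addition of a sulfenic acid to an alkyne over five centres, giving the vinyl sulfoxide.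

How high is the barrier of this step, and which of its several correct values is a chemist quoting? Here the level is ωB97M-V/def2-TZVP//B3LYP-D3(BJ)/def2-SVP in the gas phase, energies are told in electronic energy and a barrier is measured from the separated molecules, save where something else is named. The number to start from is a 15.8 kcal/mol barrier above the separated molecules, in electronic energy at ωB97M-V/def2-TZVP//B3LYP-D3(BJ)/def2-SVP in the gas phase.

What happens as each kind of energy replaces the one before? Next in line comes a 14.8 kcal/mol barrier above the separated molecules, in electronic energy with zero-point energy at ωB97M-V/def2-TZVP//B3LYP-D3(BJ)/def2-SVP in the gas phase. Enthalpy gives a 14.2 kcal/mol barrier above the separated molecules, in enthalpy at ωB97M-V/def2-TZVP//B3LYP-D3(BJ)/def2-SVP in the gas phase. The step as a free energy shows a 27.0 kcal/mol barrier above the separated molecules, in free energy (harmonic, 1 atm) at ωB97M-V/def2-TZVP//B3LYP-D3(BJ)/def2-SVP in the gas phase. Handling the low modes after Grimme gives a 28.0 kcal/mol barrier above the separated molecules, in free energy (low modes after Grimme, 1 atm) at ωB97M-V/def2-TZVP//B3LYP-D3(BJ)/def2-SVP in the gas phase.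

The standard state of a free energy is the reference amount of each species, a set pressure for a gas or a set concentration for a dissolved species, to which the number belongs. Changing that reference gives a 25.1 kcal/mol barrier above the separated molecules, in free energy (harmonic, 1 M) at ωB97M-V/def2-TZVP//B3LYP-D3(BJ)/def2-SVP in the gas phase. With the low modes handled after Grimme once again, the step shows a 26.1 kcal/mol barrier above the separated molecules, in free energy (low modes after Grimme, 1 M) at ωB97M-V/def2-TZVP//B3LYP-D3(BJ)/def2-SVP in the gas phase.

From where should the count begin? Up to here the zero has been the separated molecules, yet the two partners also form a complex. Counting from that complex, the calculation finds a 22.2 kcal/mol barrier above the complex of the two partners, in electronic energy at ωB97M-V/def2-TZVP//B3LYP-D3(BJ)/def2-SVP in the gas phase. As a free energy from the same complex, the step shows a 21.4 kcal/mol barrier above the complex of the two partners, in free energy (harmonic, 1 M) at ωB97M-V/def2-TZVP//B3LYP-D3(BJ)/def2-SVP in the gas phase.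

What is the distance between the two zeros themselves? Counted from the complex of the two partners the barrier in electronic energy at B3LYP-D3(BJ)/def2-SVP in the gas phase is 10.2 kcal/mol higher than counted from the separated molecules. One caution: in a basis of this size each partner borrows the other's basis functions once the two are close, which lowers the complex and the transition state by a few kcal/mol against the separated molecules (basis-set superposition).

Where does the step lead? It ends in the vinyl sulfoxide `C[S@](=O)/C=C/Cc1ccc([N+](=O)[O-])cc1`. The step shows a -15.3 kcal/mol reaction energy between the minima at the two ends of the path, in electronic energy at B3LYP-D3(BJ)/def2-SVP in the gas phase. The path has a -24.1 kcal/mol reaction energy between the minima at the two ends of the path, in electronic energy at ωB97M-V/def2-TZVP//B3LYP-D3(BJ)/def2-SVP in the gas phase.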